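On the alkyne `C[C:8]#[C:4]c1c(F)c(F)c(F)c(F)c1F`, a methyl group sits on C8 and a pentafluorophenyl ring sits on C4. Its partner `C[C:6]#[N+:7][CH2-:3]` carries a methyl group on C6 and ends in a methylene carbon, C3. The second member, `C[C:8]#[C:4]c1ccc(F)cc1`, has a 4-fluorophenyl ring on C4 and is otherwise the same alkyne.

Which bonds are at stake? The drawn reaction is `C[C:6]#[N+:7][CH2-:3].C[C:8]#[C:4]c1c(F)c(F)c(F)c(F)c1F>>C[C:6]1=[N:7][CH2:3][C:4](c2c(F)c(F)c(F)c(F)c2F)=[C:8]1C`. Two bonds form, C6-C8 and C3-C4, and the triple bonds C8-C4 and C6-N7 end as double bonds. The ring that varies stands directly on C4, an atom that gains a bond.

What might five fluorines do, compared with one? The forecaster reasoned that the filled orbital of the partner would meet the empty orbital of the alkyne. It argued that the barrier should hang on how electron-poor the alkyne would be. A single para fluorine should act as a weak perturbation. Five fluorines should pull density out of the triple bond and should lower its empty orbital. The two ortho fluorines near C3-C4 might add a minor cost and trim the gap. The forecaster expected the lower barrier on the pentafluorophenyl member and put a figure on the gap.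

Energies are given in electronic energy at ωB97M-V/def2-TZVP//B3LYP-D3(BJ)/def2-SVP in the gas phase, unless something else is named, and a barrier is counted from the complex of the two partners. The blind forecast that the pentafluorophenyl member would have the lower barrier holds: the barrier in electronic energy above the complex of the two partners at ωB97M-V/def2-TZVP//B3LYP-D3(BJ)/def2-SVP in the gas phase for the 4-fluorophenyl member, 14.4 kcal/mol, is higher than that for the pentafluorophenyl member, 11.0 kcal/mol. Member against member, the barrier in electronic energy above the complex of the two partners at ωB97M-V/def2-TZVP//B3LYP-D3(BJ)/def2-SVP in the gas phase of the 4-fluorophenyl member lies 3.4 kcal/mol above that of the pentafluorophenyl member. On the width of that gap, the blind forecast of 2.5 kcal/mol for the gap by which the pentafluorophenyl member would lie below the other, both barriers taken in electronic energy above the complex of the two partners at ωB97M-V/def2-TZVP//B3LYP-D3(BJ)/def2-SVP in the gas phase, came out 0.9 kcal/mol too small, which counts as a hit.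

How long is the bond that forms at C4, the carbon that carries the change? C3-C4 at the transition state of the 4-fluorophenyl member, 2.57 Å, is shorter than that bond at the transition state of the pentafluorophenyl member, 2.64 Å.

The other forming bond is C6-C8, at the methyl-bearing carbon C8. For the progress of each bond, bond orders are Wiberg bond orders in the IAO basis, at B3LYP-D3(BJ)/def2-SVP. The two members are about the same in the C6-C8 distance and the mean share of their change in bond order that the two forming bonds have made, all at the transition state.

How do the two distances stand within each member? C6-C8 at the transition state of the pentafluorophenyl member, 2.34 Å, is shorter than C3-C4, 2.64 Å. In the same way, C3-C4 at the transition state of the 4-fluorophenyl member, 2.57 Å, is longer than C6-C8, 2.36 Å. On progress in that second member, C6-C8 and C3-C4 are about equally far along at the transition state of the 4-fluorophenyl member.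

How evenly do the two bonds change? The synchronicity at the transition state of the pentafluorophenyl member, 0.82, is smaller than that at the transition state of the 4-fluorophenyl member, 0.88. As for the place of the saddle point on the path, the transition state is early in both members.

Where does the step end? The reaction energy in electronic energy between the minima at the two ends of the path at ωB97M-V/def2-TZVP//B3LYP-D3(BJ)/def2-SVP in the gas phase for the 4-fluorophenyl member, -90.5 kcal/mol, is higher than that for the pentafluorophenyl member, -92.6 kcal/mol.

Does the C3-C4 distance at the transition state go along with the barrier here?

In this pair the lower barrier in electronic energy above the complex of the two partners at ωB97M-V/def2-TZVP//B3LYP-D3(BJ)/def2-SVP in the gas phase goes with the longer C3-C4 distance at the transition state.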